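In `[CH2:6]=[CH:7]/[CH:2]=[CH:9]/[N+](=O)[O-]` a nitro group sits on C9, one end of the four-carbon chain C9, C2, C7, C6, whose other end C6 is an unsubstituted methylene. In `[CH2:3]=[CH:1]C(=O)OC` the methyl ester group sits on C1, and C3 is the free methylene end of the double bond. The product `COC(=O)[C@H:1]1[CH2:6][CH:7]=[CH:2][C@H:9]([N+](=O)[O-])[CH2:3]1` is a six-membered carbocycle. To reach it, C6-C1 forms and C9-C3 forms, C7-C2 rises to a double bond, and C6-C7, C2-C9 and C1-C3 each drop to a single bond. The reacting atoms form a ring of six atoms at the transition state, which is exo with the four-carbon chain s-cis.

The forecaster reasoned that both partners carry electron-withdrawing groups, so that the usual donor-acceptor pairing would be missing. It reasoned that the frontier orbital gap should then be wide, and that the barrier should lie above that of a diene with an alkyl or alkoxy donor. For the reaction energy the forecaster argued that turning two pi bonds into two sigma bonds should be strongly favourable, and it thought that the lost conjugation between the nitro group and the diene would take something back.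

An energy needs its convention: the level is ωB97M-V/def2-TZVP//B3LYP-D3(BJ)/def2-SVP in the gas phase and the energies are given in electronic energy, unless something else is named; a barrier is counted from the separated molecules. The calculation places the saddle point at a barrier of 16.7 kcal/mol in electronic energy above the separated molecules at ωB97M-V/def2-TZVP//B3LYP-D3(BJ)/def2-SVP in the gas phase. The blind forecast of 20.5 kcal/mol for the barrier in electronic energy above the separated molecules at ωB97M-V/def2-TZVP//B3LYP-D3(BJ)/def2-SVP in the gas phase lies 3.8 kcal/mol over the calculated value. The product side lies at a -48.4 kcal/mol reaction energy in electronic energy between the separate, relaxed molecules of the two sides at ωB97M-V/def2-TZVP//B3LYP-D3(BJ)/def2-SVP in the gas phase. On this second quantity, the blind forecast of -38.0 kcal/mol for the reaction energy in electronic energy between the separate, relaxed molecules of the two sides at ωB97M-V/def2-TZVP//B3LYP-D3(BJ)/def2-SVP in the gas phase lies 10.4 kcal/mol over the calculated value.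

The same saddle point carries other numbers once the kind of energy changes. With the vibrational ground state included, going from electronic energy to electronic energy with zero-point energy at B3LYP-D3(BJ)/def2-SVP in the gas phase raises the barrier, counted from the separated molecules, by 1.9 kcal/mol. One kind further on, going from electronic energy to enthalpy at B3LYP-D3(BJ)/def2-SVP in the gas phase raises the barrier, counted from the separated molecules, by 1.1 kcal/mol. The free energy comes next, with a barrier of 31.7 kcal/mol in free energy (harmonic, 1 atm) above the separated molecules at ωB97M-V/def2-TZVP//B3LYP-D3(BJ)/def2-SVP in the gas phase. Treating the low modes after Grimme leads to a barrier of 32.5 kcal/mol in free energy (low modes after Grimme, 1 atm) above the separated molecules at ωB97M-V/def2-TZVP//B3LYP-D3(BJ)/def2-SVP in the gas phase. The standard state of a free energy for dissolved species is a fixed concentration of one mole per litre for every species, in place of a fixed gas pressure. Quoted for that state, the harmonic value is a barrier of 29.8 kcal/mol in free energy (harmonic, 1 M) above the separated molecules at ωB97M-V/def2-TZVP//B3LYP-D3(BJ)/def2-SVP in the gas phase, and the Grimme variant is a barrier of 30.7 kcal/mol in free energy (low modes after Grimme, 1 M) above the separated molecules at ωB97M-V/def2-TZVP//B3LYP-D3(BJ)/def2-SVP in the gas phase.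

The level of theory remains to be varied on fixed geometries: with the saddle point and the minima on both sides kept as optimised at B3LYP-D3(BJ)/def2-SVP, the barrier in electronic energy above the separated molecules in the gas phase comes to 10.2 kcal/mol at B3LYP-D3(BJ)/def2-SVP, 15.6 kcal/mol at M06-2X/def2-TZVP, 17.9 kcal/mol at ωB97X-D/def2-TZVP and 16.7 kcal/mol at ωB97M-V/def2-TZVP. Against the geometry's own level, in electronic energy in the gas phase, the change from B3LYP-D3(BJ)/def2-SVP to M06-2X/def2-TZVP//B3LYP-D3(BJ)/def2-SVP raises the barrier, counted from the separated molecules, by 5.5 kcal/mol. Likewise, in electronic energy in the gas phase, the change from B3LYP-D3(BJ)/def2-SVP to ωB97X-D/def2-TZVP//B3LYP-D3(BJ)/def2-SVP raises the barrier, counted from the separated molecules, by 7.7 kcal/mol.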